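Look at `C/[N:7]=[C:5](\C)[O:3][c:9]1ccccc1-c1ccco1>>C[N:7]([C:5](C)=[O:3])[c:9]1ccccc1-c1ccco1`: C9-N7 has to form and C9-O3 has to break. The step drawn here, read from left to right, is a Chapman rearrangement. What is the molecule on the left? It is an aryl imidate, in which O3 links C9 of a benzene ring to C5. C5 carries a methyl group and stands in a double bond to N7. And what sits on N7? A methyl group, as its one substituent beyond C5. Now turn to C9, the ring carbon that the whole step is about. The ring carbon right next to it carries a five-membered furan ring, attached through the furan carbon that neighbours the furan oxygen. Which atom changes its partner? C9 passes from O3 to N7. What happens then in the bonds between O3, C5 and N7? O3-C5 rises to a double bond, and C5-N7 drops to a single bond. What do you have on the right? An amide. C5 is its carbonyl carbon, with O3 as the carbonyl oxygen and the methyl group still in place on C5. N7 is the amide nitrogen, and it carries three carbons: C5, its methyl group and C9. The furan-bearing benzene ring now hangs on that nitrogen.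
The structures are the gas-phase ones throughout, and a solvent model is laid on them in single-point calculations; as its zero a barrier has the reactant at its lowest located minimum; all barriers rest on electronic energies from B3LYP-D3(BJ)/def2-SVP. This step's barrier is 39.8 kcal/mol in the gas phase and 38.9 kcal/mol in a conductor-like polarizable continuum model of toluene: the change of medium shifts the barrier by -0.9 kcal/mol. Among the steps counted for the class, 151 in all, this change of medium moves the barrier by -1.1 kcal/mol in the median; -1.9 kcal/mol to -0.6 kcal/mol covers eight of ten steps; this step belongs to those counted and lies within that span. Should a further step of the class come up, the barrier in the conductor-like model of toluene is estimated as the one in the gas phase less 1.1 kcal/mol, plus or minus 0.8 kcal/mol, the farthest that the span runs from its median; what the margin covers is the shift's spread among the counted steps, not a model's error; at 0.8 kcal/mol the margin is over half of the median's 1.1 kcal/mol: the rule says which way the barrier shifts rather than how far. On the present step 39.8 kcal/mol less 1.1 kcal/mol comes out at 38.7 kcal/mol; the calculation in the conductor-like model of toluene gives 38.9 kcal/mol, a distance of 0.2 kcal/mol, inside the margin; without the 1.1 kcal/mol of the rule the gap is 0.9 kcal/mol.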